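`O=c1o[cH:3][cH:1][c:9](C(F)(F)F)[cH:7]1.CO[C:4]#[CH:8]>>CO[C:4]1=[CH:8][C@@H:3]2OC(=O)[C@H:7]1[C:9](C(F)(F)F)=[CH:1]2`

`O=c1o[cH:3][cH:1][c:9](C(F)(F)F)[cH:7]1.FC(F)(F)[C:4]#[CH:8]>>O=C1O[C@H:3]2[CH:1]=[C:9](C(F)(F)F)[C@@H:7]1[C:4](C(F)(F)F)=[CH:8]2`

Read from left to right, both reactions drawn here are of one class: each is a Diels-Alder reaction of a 2-pyrone with an alkyne.

The single change between the two structures is the group on C4 of the alkyne: the methoxy member carries a methoxy group there, the trifluoromethyl member a trifluoromethyl group. The other alkyne carbon, C8, bears a hydrogen in each member. The partner of the alkyne is one and the same molecule in both reactions, a pyrone, whose six-membered ring holds one oxygen and five carbons, one of them a carbonyl carbon. Going round from the ring oxygen, the atoms run C3, C1, C9 and C7, and C7 closes the ring at the carbonyl carbon. C9 carries a trifluoromethyl group of its own, present in both members and next to C7. In both reactions two bonds form, C7-C4 and C3-C8, and no bond breaks. The group that is changed stands directly on C4, an atom that gains a bond. C4-C8 is a triple bond in the alkyne and a double bond in the product. In the product C9-C1 is a double bond, and C1-C3 and C7-C9 are single bonds. Each product is a bridged bicycle with C3 and C7 as bridgeheads, joined by three bridges of two atoms each: the ring oxygen with the carbonyl carbon, C1 with C9, and C8 with C4.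

All barriers here are electronic energies from one level, B3LYP-D3(BJ)/def2-SVP; the energies in both media rest on the geometries optimised in the gas phase; a barrier means, for both members, the height above the separated molecules; two barriers that lie 1.0 kcal/mol or less apart count as too close to call. In the gas phase, the methoxy member has a barrier of 16.8 kcal/mol and the trifluoromethyl member one of 15.2 kcal/mol; the trifluoromethyl member's is the lower by 1.6 kcal/mol. The methoxy member's barrier stands at 17.9 kcal/mol and the trifluoromethyl member's at 14.9 kcal/mol in a conductor-like polarizable continuum model of acetonitrile; the gap is 3.0 kcal/mol, and the lower barrier is the trifluoromethyl member's. The barriers move by +1.1 kcal/mol for the methoxy member and by -0.3 kcal/mol for the trifluoromethyl member between the gas phase and the conductor-like model of acetonitrile; the trifluoromethyl member's barrier less the methoxy member's makes a gap of -1.6 kcal/mol before the change and of -3.0 kcal/mol after, a move of 1.4 kcal/mol. For the 533 pairs counted in this class, which 315 reactions make up, by size, the median move is 1.2 kcal/mol for a barrier and 0.5 kcal/mol for a gap, and eight gaps of ten move by 0.9 kcal/mol or less; the order that is called in the gas phase, in 344 pairs, stands in the conductor-like model of acetonitrile in 308, is turned round in none and is too close to call in 36; the count holds this pair too. With a further pair of the class in view, the gap in the conductor-like model of acetonitrile is estimated as the gap in the gas phase, plus or minus 0.9 kcal/mol in eight cases of ten; against a gap's 0.5 kcal/mol, a barrier's own median move is 1.2 kcal/mol: twice as much or more; the 0.9 kcal/mol comes from the spread of the gaps' moves and holds nothing of the error of the continuum model. The gap of this pair moves by 1.4 kcal/mol, which lies beyond the 0.9 kcal/mol of eight in ten; the pair's order holds: the trifluoromethyl member has the lower barrier in the gas phase and in the conductor-like model of acetonitrile.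

How often such an estimate holds was counted on some computed cases of the class; for further cases it may hold less often.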